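A: On seeing `Fc1cc(F)cc([C@@H:5]2[CH:3]=[CH:6][CH:2]=[CH:8]2)c1` beside `Fc1cc(F)cc([C:5]2=[CH:3][CH:6]=[CH:2][CH2:8]2)c1`, the forecaster thought at once of a hydrogen shift around the five-membered ring. H5 sits on C5, the ring carbon that also bears the difluorophenyl group. C8 is the ring neighbour of C5.

B: And what do the drawn structures demand?

A: H5-C5 breaks and H5-C8 forms. C5-C3 rises to a double bond, and C3-C6 drops to a single bond. C6-C2 rises to a double bond, and C2-C8 drops to a single bond. The product is again a cyclopentadiene, now with the aryl group on a doubly bonded carbon.

B: How did the forecaster get from there to a geometry?

A: The forecaster reasoned that the two termini are directly bonded, so the hydrogen would have only a short arc to travel. It pictured H5 bridging the two carbons about evenly, and it expected both partial bonds to hydrogen to be stretched by a like amount. The forecaster argued that the aryl group would break the symmetry only a little. It expected the breaking bond to stay slightly the shorter of the two, since the product should gain conjugation between aryl group and diene.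

B: And the height of the climb?

A: The forecaster judged that the ring would scarcely need to distort, so the shift should be easy for its type. It thought that the meta fluorines would hardly matter to a neutral hydrogen shift. It guessed that the developing conjugation could take a little off the barrier. The forecaster concluded that the transition state would be central.

B: Then to the saddle point. Where does H5 stand relative to C8?

A: The optimised structure has H5-C8 measuring 1.34 Å at the transition state. The forecast of 1.42 Å for H5-C8 is 0.08 Å longer than the calculated value and counts as a hit.

B: And the bond that is being given up?

A: Starting from H5-C5 measuring 1.11 Å at the reactant end of the path, the path reaches H5-C5 measuring 1.29 Å at the transition state. On this second distance, the forecast of 1.38 Å for H5-C5 is 0.09 Å longer than the calculated value and counts as a hit.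

B: How high does the saddle point lie?

A: A convention comes in at this point: what follows is electronic energy at ωB97M-V/def2-TZVP on geometries from B3LYP-D3(BJ)/def2-SVP in the gas phase wherever nothing else is named, with each barrier counted from the reactant at its lowest located minimum. The calculation finds a barrier in electronic energy above the reactant at its lowest located minimum at ωB97M-V/def2-TZVP//B3LYP-D3(BJ)/def2-SVP in the gas phase that comes to 24.1 kcal/mol. The blind forecast of 25.0 kcal/mol for the barrier in electronic energy above the reactant at its lowest located minimum at ωB97M-V/def2-TZVP//B3LYP-D3(BJ)/def2-SVP in the gas phase lies 0.9 kcal/mol over the calculated value and counts as a hit.

B: How far have the two bonds to hydrogen come at that point?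

A: For that a definition is needed: bond orders are Wiberg bond orders in the IAO basis and charges are IAO charges, at B3LYP-D3(BJ)/def2-SVP. By this count, H5-C5 has made 49% of its change in bond order at the transition state, and H5-C8 has made 43% of its change in bond order. On average the two forming and breaking bonds stand at 46% of their change in bond order.

B: What does that say about the position of the transition state?

A: As to position, the blind forecast that the transition state would be central holds: this is a central transition state.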